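What could the forecaster see, and what could it not? It had the structures, the bonds that change, the level and the medium, and it had no computed number of any kind. The drawing it worked from is this: `C[CH2:1][OH:3].COC[C:4](c1ccc(Cl)cc1)=[O:6]>>C[CH:1]=[O:3].COC[C@H:4](c1ccc(Cl)cc1)[OH:6]`. The step drawn here, read from left to right, is an uncatalysed transfer of two hydrogens from an alcohol to a carbonyl group. Partner A is `C[CH2:1][OH:3]`, which bears C1, H1, O3 and H3, and partner B is `COC[C:4](=[O:6])c1ccc(Cl)cc1`, which bears C4 and O6. Reading the two sides, H1-C1 and O3-H3 break, while H1-C4 and H3-O6 form. C1-O3 rises to a double bond and C4-O6 drops to a single bond.

From that much, what can a reader reasonably claim? The forecaster reasoned that the organic framework alone would have to carry the charge separation, with no metal or Lewis acid to polarise the carbonyl group. That should put the barrier well above that of a catalysed version. It judged that the ketone would be of ordinary reactivity, since the conjugating aryl ring and the inductive pull of the para chlorine and the methoxymethyl group would work against each other. It reasoned that trading a ketone for an aldehyde and a primary alcohol for a secondary benzylic one would roughly offset. It concluded that a step so close to thermoneutral should have a central transition state. H1 was expected to stand roughly midway between C1 and C4, with both bonds stretched beyond a normal carbon-hydrogen bond. The forecaster reasoned that H1-C1 would be marginally longer than H1-C4, since C4 would be the better acceptor at the saddle point.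

None of this can be taken on trust, so each claim needs its own check. Is there one event here, or a chain of them? The path runs in one stage, through a transition state with a single imaginary frequency of 1472i cm-1.

Where, then, does the migrating H1 stand? The computed geometry has H1-C1 at 1.11 Å at the reactant end of the path and H1-C1 at 1.34 Å at the transition state. The forecast of 1.38 Å for H1-C1 came out 0.04 Å too long, which counts as a hit. For the bond that H1 enters, the path gives H1-C4 at 1.11 Å at the product end of the path and H1-C4 at 1.35 Å at the transition state. The forecast of 1.32 Å for H1-C4 came out 0.03 Å too short, which counts as a hit. The other hydrogen deserves the same question. For H3 the optimised structure has O3-H3 at 1.22 Å and H3-O6 at 1.16 Å.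

Lengths leave open how far each bond has come, and that calls for a second measure. By bond order is meant the Wiberg bond order in the IAO basis, by charge the IAO charge, at B3LYP-D3(BJ)/def2-SVP. Around H1 the calculation finds H1-C4 with a bond order of 0.45 at the transition state and H1-C1 with a bond order of 0.46. Around H3 stand H3-O6 with a bond order of 0.47 and O3-H3 with a bond order of 0.41. What of the two carbon-oxygen bonds? Here the structure has C1-O3 with a bond order of 1.32 and C4-O6 with a bond order of 1.25. Do the two hydrogens each keep their own pair of bonds in balance? H1-C1 and H1-C4 are about equally far along at the transition state, and at the transition state, H3-O6 and O3-H3 are about equally far along. How far along is the whole set? The four forming and breaking bonds have made 52% of their change in bond order on average at the transition state, with a synchronicity of 0.96 at the transition state. The blind forecast that the transition state would be central holds: this is a central transition state.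

What remains is the cost of reaching this structure, and any figure for it needs a stated convention. The setting, unless another is named: electronic energy, PBE0-D3(BJ)/def2-TZVP//B3LYP-D3(BJ)/def2-SVP, the gas phase, with a barrier measured from the separated molecules. Which partner pays for the shape of the saddle point? The electronic distortion energy of partner A at B3LYP-D3(BJ)/def2-SVP in the gas phase, 51.2 kcal/mol, is larger than that of partner B, 16.1 kcal/mol. Set against that stands an electronic interaction energy of -45.6 kcal/mol between the two distorted partners at the transition state at B3LYP-D3(BJ)/def2-SVP in the gas phase. How do the two sides compare once everything has relaxed? The calculation places them apart by a 2.6 kcal/mol reaction energy at PBE0-D3(BJ)/def2-TZVP//B3LYP-D3(BJ)/def2-SVP in the gas phase, in electronic energy, between the separate, relaxed molecules of the two sides.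

How high, finally, is the climb? The geometry's own functional yields a 21.6 kcal/mol barrier at B3LYP-D3(BJ)/def2-SVP in the gas phase, in electronic energy, above the separated molecules. Its counterpart in the stated setting is a 23.1 kcal/mol barrier at PBE0-D3(BJ)/def2-TZVP//B3LYP-D3(BJ)/def2-SVP in the gas phase, in electronic energy, above the separated molecules. The blind forecast of 41.0 kcal/mol for the barrier in electronic energy above the separated molecules at PBE0-D3(BJ)/def2-TZVP//B3LYP-D3(BJ)/def2-SVP in the gas phase came out 17.9 kcal/mol too high.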